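`n1cc[c:2]([NH:3][C:4](=[O:5])[c:1]2c(O)c3c(c(C(F)(F)F)ccc3)nc2)n1C`

The moving part is the bond C4-N3, which joins the carbonyl carbon of a secondary amide to its nitrogen.

`n1cc[c:2]([NH:3][C:4](=[O:5])[c:1]2c(O)c3c(c(C(F)(F)F)ccc3)nc2)n1C`

The motion is a rotation about the carbon-nitrogen bond in an N-aryl amide. The carbonyl carbon C4 is bonded to C1 of a quinoline ring system, which carries a hydroxyl group on the carbon next to C1 and a trifluoromethyl group on its other ring, while N3 carries H3 and C2 of a pyrazole ring with a methyl group on the ring nitrogen next to C2. The neural network potential OrbMol v2 produced geometries and energies. In the starting form C2 stands on the side of O5, and in the final form H3 does.

The forecaster, given the structures, the kind of step and a remark on the starting form but no number, took C4-N3 for a partial double bond and the start for the usual extended form. The ring hydroxyl beside the amide was thought to donate a strong hydrogen bond to O5, holding the carbonyl in the plane of the quinoline and polarising it, which would stiffen the bond and lift the barrier a little above that of a simple aryl amide. Against this, the forecaster weighed the sharing of the nitrogen lone pair with the electron-rich pyrazole ring, limited by the twist from the adjacent methyl, and the electron density donated by the aromatic ring on the carbonyl carbon. The trifluoromethyl group seemed too far away to act as more than a weak influence. At the transition state, the forecaster pictured the nitrogen lone pair lying roughly in the amide plane, with resonance lost, the nitrogen pyramidalised and the hydrogen bond to O5 largely intact. With its double character gone, C4-N3 was judged to stretch. Starting from the usual gas-phase barrier of a secondary amide and taking off a little for the aryl on nitrogen, the forecaster settled on a figure.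

The calculation follows the turn through the torsions about the axis. The torsion angle O5-C4-N3-H3 runs from about 180° through 68° at the top of the barrier to about 0°. In the starting form the torsion O5-C4-N3-C2 is about 0°, at the top of the barrier -57°, in the final form about -155°. At the top of the barrier both groups on N3 lean toward O5, one on each face of the carbonyl plane. The group joined through C2-N3 turns as well. C4-N3 goes from 1.36 Å in the starting form to 1.44 Å at the top of the barrier and to 1.37 Å in the final form. The guess of 1.44 Å for the axis at the transition state met the computed value. The nitrogen itself is read from the angles around it. In the starting form the angle sum at N3 is 360°, at the top of the barrier about 335°, in the final form 354°. The bonds at the carbonyl carbon complete the geometry. C4-O5 goes from 1.23 Å through 1.22 Å at the top of the barrier to 1.23 Å. In the starting form C4-C1 is 1.48 Å, at the top of the barrier 1.46 Å, in the final form 1.47 Å.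

The energy profile follows. Numbers mean gas-phase electronic energy, measured from the first minimum. The computation yields a barrier of 13.8 kcal/mol. A single initial conformer underlies the barrier. The end lies at 0.8 kcal/mol against the start, which counts as level. OrbMol v2 approximates ωB97M-V in def2-TZVPD. The guess for the barrier, 17.0 kcal/mol, came out 3.2 kcal/mol too high. Just one of the two paths over the top was calculated.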